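`C[C@H:3]([O:6]N)[C@H:9](N)[O:1]N`

Two aminooxy groups sit on neighbouring carbons, C3 and C9, in the step `C[C@H:3]([O:6]N)[C@H:9](N)[O:1]N>>C[C@@H:3]([O:1]N)[C@@H:9](N)[O:6]N`. Two carbon-oxygen bonds form and two carbon-oxygen bonds break: this step and the other members of its class, steps that start from one molecule, taken from two public data sets and computed anew, share this pattern of bonds. Membership goes by the changing bonds and by which of them share an atom, not by what else the molecule bears; the largest member has 9 non-hydrogen atoms. The carbon skeleton is a chain of three atoms, with the methyl group on C3 as its end. C3 carries that methyl group, one hydrogen and O6; C9 carries an amino group, one hydrogen and O1. O6 and O1 each bear an amino group of their own, joined through a nitrogen-oxygen bond. C3 and C9 are directly bonded, and both are stereocentres as drawn. The two oxygens exchange carbons: C3-O6 breaks and C9-O1 breaks, and the new bonds are C9-O6 and C3-O1. The ring of four atoms at the saddle point holds C3, O6, C9 and O1. In the product `C[C@@H:3]([O:1]N)[C@@H:9](N)[O:6]N`, C3 bears O1 and C9 bears O6, each oxygen with its amino group. Both stereocentres are drawn in the opposite sense, and the product is the mirror image of the reactant. Counted from the minimum at the reactant end of the path: electronic energies, gas phase, geometries from B3LYP-D3(BJ)/def2-SVP throughout. Between B3LYP-D3(BJ)/def2-SVP and ωB97M-V/def2-TZVP this step's barrier moves by +8.0 kcal/mol: from 62.5 kcal/mol to 70.5 kcal/mol. The class's own record, 127 steps computed alike: a median move of +3.4 kcal/mol, eight of ten from +0.9 kcal/mol to +5.3 kcal/mol: this step lies over the upper end of that span. A next step of this class computed alike: its barrier at B3LYP-D3(BJ)/def2-SVP plus the class's median, give or take 2.5 kcal/mol, is what to expect at ωB97M-V/def2-TZVP: it held in eight of ten or more of these steps. Left as it stands, this step's 62.5 kcal/mol at B3LYP-D3(BJ)/def2-SVP lies 8.0 kcal/mol from its barrier at ωB97M-V/def2-TZVP; with the median added the sum reads 65.9 kcal/mol and misses by 4.6 kcal/mol: outside the allowance. This step is itself among the 127 steps counted.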